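In `[CH:4](=[CH:9]\C(=O)Nc1ccc2OCCOc2c1)/c1cccc2ccccc12.[CH:6]1C[CH:8]=[CH:1][CH:2]=1>>[C@H:8]12[CH:1]=[CH:2][C@H:6](C1)[C@H:9](C(Nc1ccc3OCCOc3c1)=O)[C@H:4]2c1cccc2ccccc21`, the bonds to be made are C4-C8 and C9-C6, and no bond breaks as drawn. Read left to right, the step is a Diels-Alder reaction. Between the two drawn sides, C9-C4 becomes a single bond, C8-C1 and C2-C6 drop to single bonds, and C1-C2 turns into a double bond.

On the substrate, C9 carries the amide carbonyl and C4 carries the naphthyl group. The amide nitrogen bears a benzene ring fused to a ring with two oxygens, and this ring system stands at a remove from the reacting atoms. On the cyclopentadiene, C8 and C6 are the ring carbons on either side of the methylene carbon. The alkene carbons thus bear unlike groups. Does that difference between C9 and C4 appear at the saddle point in the lengths of C4-C8 and C9-C6? Does charge pass between the two molecules, and in which direction? The neural network potential OrbMol v2 supplied both energies and geometries. The potential was trained to match ωB97M-V/def2-TZVPD. Geometries and energies both carry a correction from a small network taught on like steps at the potential's target DFT level.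

C4-C8 at the saddle, 2.20 Å, and C9-C6, 2.20 Å, are about the same. For comparison, the product structure shows C4-C8 measuring 1.57 Å at the path's end and a C9-C6 distance of 1.57 Å in the path's last minimum.

How far has each bond changed at the saddle point? For the bond changes themselves, GFN2-xTB gave both the charges and the Wiberg bond orders. The new bonds appear as C4-C8 with a bond order of 0.32 in the transition structure and C9-C6 with a bond order of 0.32. The alkene bond of the substrate appears as C9-C4 with a bond order of 1.42. In the cyclopentadiene ring the computation yields C8-C1 with a bond order of 1.45, C1-C2 with a bond order of 1.41 and C2-C6 with a bond order of 1.45. On the question of charge, the cyclopentadiene has given up electron density at the transition state, and the substrate has taken up electron density at the transition state.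

How high does this structure stand? For this, barriers count from the separated molecules, in gas-phase electronic energy. The step has a barrier that comes to 13.0 kcal/mol. And how do the two drawn sides compare? The computation yields a -26.8 kcal/mol reaction energy between the separated, relaxed molecules of the two sides. The path started from a single initial conformer. The carbonyl group on the alkene lies away from the diene (exo), and the other approach is not told here.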